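We begin at the reactant end of the path, with both partners on the board and every reacting atom labelled. The whole step, as drawn, reads `[CH:8]#[N+:7][NH-:2].CCC/[CH:3]=[CH:5]\C>>CCC[C@H:3]1[NH:2][N:7]=[CH:8][C@H:5]1C`. The step drawn here, read from left to right, is a 1,3-dipolar cycloaddition of a nitrile imine to an alkene.

Let us take the partners one at a time. In `[CH:8]#[N+:7][NH-:2]` we have a chain of three heavy atoms: C8 carries one hydrogen and is triply bonded to N7, N7 carries the formal positive charge, and N2 carries one hydrogen and the formal negative charge. In `CCC/[CH:3]=[CH:5]\C` the double bond joins C3 and C5. C3 carries the propyl chain and C5 the methyl group, and each of these two carbons also has one hydrogen.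

Now we read the drawing for what has to change. C8 needs a new bond to C5, and N2 needs a new bond to C3. So two bonds form, and the two ends of the chain are tied to the two ends of the double bond. On the product side, `CCC[C@H:3]1[NH:2][N:7]=[CH:8][C@H:5]1C`, we walk around the ring: C3, N2, N7, C8, C5 and back to C3, five atoms in all. C8-N7, triple on the left, is drawn double on the right. C5-C3, double on the left, drops to a single bond.

Two conventions go on the board beside the drawing. For the numbers to come, the level is B3LYP-D3(BJ)/def2-SVP in the gas phase, the energies are given in electronic energy and a barrier is counted from the complex of the two partners, unless something else is named. By bond order is meant the Wiberg bond order in the IAO basis, by charge the IAO charge.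

Our eyes now go to the atom pairs C8-C5 and N2-C3. Once 2% of the stretch of the path in which the bonds change lies behind, the electronic energy at B3LYP-D3(BJ)/def2-SVP in the gas phase has come to 7.4 kcal/mol above the complex of the two partners; C8-C5 measures 2.66 Å (bond order 0.06), N2-C3 measures 2.74 Å (0.05).

Where does the transition state lie? The transition state is reached at 31% of the stretch of the path in which the bonds change. And judged by the bond orders, is it early or late? Early or late is judged here by the bond orders: on average the two forming bonds have come 24% of their way at the transition state (early under 40%, late over 60%), which makes it early; the place on the way, in per cent of the stretch, is a second measure.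

How high is the climb to that transition state? The calculation finds a barrier that comes to 11.9 kcal/mol in electronic energy above the complex of the two partners at B3LYP-D3(BJ)/def2-SVP in the gas phase. Beside it we write a barrier that comes to 13.6 kcal/mol in electronic energy above the complex of the two partners at ωB97M-V/def2-TZVP//B3LYP-D3(BJ)/def2-SVP in the gas phase. The path has a single stage.

We go on along the path and keep our eyes on C8-C5 and N2-C3. Once 100% of the stretch of the path in which the bonds change lies behind, the electronic energy at B3LYP-D3(BJ)/def2-SVP in the gas phase has come to 44.9 kcal/mol below the complex of the two partners; C8-C5 measures 1.54 Å (bond order 0.98), N2-C3 measures 1.70 Å (0.89). The point at 100% of that stretch is not the path's end: its energy stands 11.5 kcal/mol above the minimum at the product end of the path. The calculation gives a reaction energy that comes to -56.4 kcal/mol in electronic energy between the minima at the two ends of the path at B3LYP-D3(BJ)/def2-SVP in the gas phase.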